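Bonds to settle in `C[S:4]c1ccccc1F.C1CC1[C:5](=[O:1])[O:9][OH:6]>>C[S@@:4](c1ccccc1F)=[O:6].C1CC1[C:5]([OH:1])=[O:9]`: S4-O6 and H6-O1 have to be made, O6-H6 and O6-O9 have to be broken, and C5 has to trade its double bond to O1 for a double bond to O9.

The step drawn here, read from left to right, is an oxidation of a sulfide or thiophene at sulfur by a peracid.

The sulfide first. S4 carries two single bonds, one to a methyl group and one to a benzene ring of six carbons. Fluorine stands on the ring carbon next to the one bonded to S4, and no bond to that fluorine changes. The methyl group and the benzene ring stay as drawn.

Now the peracid, which is a chain. C5 bears a cyclopropyl group, a double bond to O1 and a single bond to O9. O9 is the oxygen between C5 and O6, and O6 is the end oxygen, carrying H6. The cyclopropane ring has three carbons and stays intact.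

Note to self: keep the three oxygens apart. O6 is the one that changes neighbours completely, giving up O9 and H6 and taking S4. H6 passes from O6 to O1, two oxygens of the same molecule. C5-O1 drops to a single bond, and O9-C5 rises to a double bond.

New on the product side: S4 now bears O6, drawn with a double bond, and has a defined configuration in the drawing. The other product is cyclopropanecarboxylic acid, with O1 as its hydroxyl oxygen, holding H6, and O9 as its carbonyl oxygen.

Gas phase, electronic energies, barriers from the separated molecules; the geometries come from B3LYP-D3(BJ)/def2-SVP. Between B3LYP-D3(BJ)/def2-SVP and B3LYP-D3(BJ)/def2-TZVP this step's barrier moves by +1.2 kcal/mol: from 4.8 kcal/mol to 6.0 kcal/mol. Among the 56 steps of its class computed alike the median move is +0.6 kcal/mol; between -0.8 kcal/mol and +2.1 kcal/mol lie eight of ten: this step lies inside that span. Add the class's median to a barrier at B3LYP-D3(BJ)/def2-SVP: in eight of ten or more of these steps the sum lay within 1.5 kcal/mol of the barrier at B3LYP-D3(BJ)/def2-TZVP; on a next step of the class allow for as much. This step's own sum, 5.4 kcal/mol, misses its barrier at B3LYP-D3(BJ)/def2-TZVP by 0.6 kcal/mol: within the allowance.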